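Which bonds have to be made and broken in `CC[S@@:6](=O)[O:5][C:9](C)(C)[C:4]#[CH:7]>>CC[S@:6](=O)([CH:7]=[C:4]=[C:9](C)C)=[O:5]`?

The bond to be made is C7-S6, and the bond to be broken is C9-O5. The step drawn here, read from left to right, is a [2,3] rearrangement of a propargyl sulfinate to an allenyl sulfone. The reactant is the propargyl sulfinate. Its S6 carries an ethyl group, a doubly bonded oxygen and O5, and it is drawn with a defined configuration. O5 links S6 to C9, which bears two methyl groups and C4. C4 is joined by a triple bond to C7, the alkyne end, and C7 bears one hydrogen. The product is the allenyl sulfone, in which S6 has four neighbours: the ethyl group, the oxygen it already had, O5 and C7. O5-S6 rises to a double bond, which gives S6 two doubly bonded oxygens. C4-C9 rises to a double bond as well. C7-C4, a triple bond in the reactant, is a double bond in the product, and C4 is the central carbon of the allene. At the saddle point the reacting atoms C7, C4, C9, O5 and S6 form a ring of five atoms.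

The structures are the gas-phase ones throughout, and a solvent model is laid on them in single-point calculations; a barrier is counted from the reactant at its lowest located minimum; the barriers told here are electronic energies, all at B3LYP-D3(BJ)/def2-SVP. For this step the calculation gives a barrier of 30.8 kcal/mol in the gas phase and of 29.0 kcal/mol in a conductor-like polarizable continuum model of acetonitrile: the change of medium shifts the barrier by -1.8 kcal/mol. In the class as counted, 79 steps, the median of the shifts is -1.9 kcal/mol, and -3.1 kcal/mol to -1.3 kcal/mol is the span of eight in ten; this step is one of the counted; it lies within that span. As for a further step of this class, the class's rule gives that step's barrier in the conductor-like model of acetonitrile as the one in the gas phase less 1.9 kcal/mol; the margin on that is 1.2 kcal/mol, the span's greatest distance from the median; the margin tells how well the one medium's barrier can stand in for the other's, nothing on the continuum model's accuracy; at 1.2 kcal/mol the margin is over half of the median's 1.9 kcal/mol: the rule says which way the barrier shifts rather than how far. This step's barrier by the rule is 30.8 kcal/mol less 1.9 kcal/mol, which is 28.9 kcal/mol; in the conductor-like model of acetonitrile the calculation finds 29.0 kcal/mol; the two lie 0.1 kcal/mol apart, inside the margin; without the 1.9 kcal/mol of the rule the gap is 1.8 kcal/mol.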